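`Clc1ccc([N:4]=[N+:1]=[N-:7])cc1.CC(=O)[C:8]#[CH:9]`

Bonds to make: N4-C9 and N7-C8. The step as drawn: `Clc1ccc([N:4]=[N+:1]=[N-:7])cc1.CC(=O)[C:8]#[CH:9]>>CC(=O)[c:8]1[n:7][n:1][n:4](-c2ccc(Cl)cc2)[cH:9]1`.

As drawn, from left to right, this step is a 1,3-dipolar cycloaddition of an azide to an alkyne.

Reading the structures, N4 carries the chlorophenyl ring, N1 is the middle nitrogen of the chain and N7 is its free end. C8 carries the acetyl group and C9 carries the hydrogen. So the nitrogen with the ring on it bonds to the hydrogen-bearing carbon, and the free end of the chain bonds to the carbon with the acetyl group. The azide is drawn with a formal plus on N1 and a formal minus on N7; the product is drawn with neither. C9-C8 starts as the triple bond of the alkyne and ends as a ring bond, with C9 standing between C8 and N4 in the product.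

At the saddle point the reacting atoms form a ring of five atoms. That saddle point and the minima on both sides were optimised at B3LYP-D3(BJ)/def2-SVP, and every other level in these notes is a single point on those geometries. How high is the barrier at the geometry's own level? What is the reaction energy there? And how far do those two numbers differ from one level to the next?

The level is B3LYP-D3(BJ)/def2-SVP in the gas phase, the energies are given in electronic energy and a barrier is counted from the separated molecules, unless something else is named. The calculation gives a barrier of 11.7 kcal/mol in electronic energy above the separated molecules at B3LYP-D3(BJ)/def2-SVP in the gas phase. For the step as a whole there is a -77.3 kcal/mol reaction energy in electronic energy between the separate, relaxed molecules of the two sides at B3LYP-D3(BJ)/def2-SVP in the gas phase.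

Now the other levels, one at a time. Start with a change of basis set alone, where the functional stays. That single point comes to a barrier of 14.8 kcal/mol in electronic energy above the separated molecules at B3LYP-D3(BJ)/def2-TZVP//B3LYP-D3(BJ)/def2-SVP in the gas phase. Beside it stands a -69.6 kcal/mol reaction energy in electronic energy between the separate, relaxed molecules of the two sides at B3LYP-D3(BJ)/def2-TZVP//B3LYP-D3(BJ)/def2-SVP in the gas phase. From B3LYP-D3(BJ)/def2-SVP to B3LYP-D3(BJ)/def2-TZVP//B3LYP-D3(BJ)/def2-SVP the barrier, counted from the separated molecules, rises by 3.1 kcal/mol; both barriers are in electronic energy in the gas phase.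

Next single point: B3LYP/6-31G(d). This one carries a barrier of 16.2 kcal/mol in electronic energy above the separated molecules at B3LYP/6-31G(d)//B3LYP-D3(BJ)/def2-SVP in the gas phase. Its energy for the whole step is a -73.1 kcal/mol reaction energy in electronic energy between the separate, relaxed molecules of the two sides at B3LYP/6-31G(d)//B3LYP-D3(BJ)/def2-SVP in the gas phase. From B3LYP-D3(BJ)/def2-SVP to B3LYP/6-31G(d)//B3LYP-D3(BJ)/def2-SVP the barrier, counted from the separated molecules, rises by 4.5 kcal/mol; both barriers are in electronic energy in the gas phase.

The last two levels share one basis set and differ in the functional, which makes them a natural pair to write down in a row. Take M06-2X/6-311+G(d,p) to begin with. There the calculation has a barrier of 17.1 kcal/mol in electronic energy above the separated molecules at M06-2X/6-311+G(d,p)//B3LYP-D3(BJ)/def2-SVP in the gas phase. The two sides of the step are separated by a -77.1 kcal/mol reaction energy in electronic energy between the separate, relaxed molecules of the two sides at M06-2X/6-311+G(d,p)//B3LYP-D3(BJ)/def2-SVP in the gas phase. From B3LYP-D3(BJ)/def2-SVP to M06-2X/6-311+G(d,p)//B3LYP-D3(BJ)/def2-SVP the barrier, counted from the separated molecules, rises by 5.4 kcal/mol; both barriers are in electronic energy in the gas phase.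

That leaves ωB97X-D/6-311+G(d,p). Its single point comes out at a barrier of 17.0 kcal/mol in electronic energy above the separated molecules at ωB97X-D/6-311+G(d,p)//B3LYP-D3(BJ)/def2-SVP in the gas phase. For the step as a whole it has a -78.4 kcal/mol reaction energy in electronic energy between the separate, relaxed molecules of the two sides at ωB97X-D/6-311+G(d,p)//B3LYP-D3(BJ)/def2-SVP in the gas phase. From B3LYP-D3(BJ)/def2-SVP to ωB97X-D/6-311+G(d,p)//B3LYP-D3(BJ)/def2-SVP the barrier, counted from the separated molecules, rises by 5.3 kcal/mol; both barriers are in electronic energy in the gas phase.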